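`[C-:9]#[O+:2].CO[C:3](=O)[CH2:7]N`

By what path does the carbon of carbon monoxide enter the C7-C3 bond of the ester, and how high is the barrier?

Two bonds have to be made, C7-C9 and C3-C9, and one has to be broken, C7-C3. The reaction as drawn is `[C-:9]#[O+:2].CO[C:3](=O)[CH2:7]N>>CO[C:3](=O)[C:9](=[O:2])[CH2:7]N`.

On the left, C9 is the carbon of carbon monoxide, bonded to O2 and to nothing else, with a formal negative charge on C9 and a formal positive charge on O2. In the ester, C3 is the carbonyl carbon. It carries the methoxy group and is bonded to C7, the methylene carbon that bears the amino group. On the right, C9 stands between C3 and C7, so the chain now holds two neighbouring carbonyl carbons, C3 and C9, and then the methylene group. The methoxy group and the carbonyl oxygen stay on C3 on both sides of the arrow, and the amino group stays on C7. The C9-O2 bond is drawn triple on the left and double on the right. C7-C3 is the one bond that is lost, so the chain is cut there and C9 fills the gap.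

Two matters stay open from the drawing alone: where the transition state lies, and in what order the bonds change. Following the path takes two conventions. The level is B3LYP-D3(BJ)/def2-SVP in the gas phase and the energies are given in electronic energy, unless something else is named; a barrier is counted from the complex of the two partners. Charges are IAO charges and bond orders are Wiberg bond orders in the IAO basis.

Take C9 and the atoms C3 and C7 that it has to bind: at 2% of the stretch of the path in which the bonds change the electronic energy at B3LYP-D3(BJ)/def2-SVP in the gas phase is 19.5 kcal/mol above the complex of the two partners, with C7-C9 at 2.69 Å (bond order 0.02), C3-C9 at 2.19 Å (0.12), C7-C3 at 1.54 Å (0.92).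

Where does the transition state lie? The transition state comes at 55% of the stretch of the path in which the bonds change. Judged by how far the bond changes have come, the transition state is late. At the transition state, three of the four labelled atoms, C3, C7 and C9, form a ring, and C9-O2 lies outside it.

How high is this saddle point? The calculation gives a 60.1 kcal/mol barrier in electronic energy above the complex of the two partners at B3LYP-D3(BJ)/def2-SVP in the gas phase, and beside it a 70.9 kcal/mol barrier in electronic energy above the complex of the two partners at ωB97M-V/def2-TZVP//B3LYP-D3(BJ)/def2-SVP in the gas phase.

Do the bonds change together or one after the other? Along the path C3-C9 changes before C7-C3, and along the path C7-C3 changes before C7-C9. In figures, C3-C9 is half changed at 22% of the stretch of the path in which the bonds change, C7-C3 is half changed at 42% of that stretch and C7-C9 is half changed at 77% of that stretch.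

How many stages does the path have? The path has a single stage.

The bond to look at now is C7-C9, with C7-C3 beside it. At 74% of the stretch of the path in which the bonds change the electronic energy at B3LYP-D3(BJ)/def2-SVP in the gas phase is 50.0 kcal/mol above the complex of the two partners, with C7-C9 at 2.09 Å (bond order 0.44), C3-C9 at 1.41 Å (1.10), C7-C3 at 2.33 Å (0.13). At 74% of that stretch the path is not yet at its end: the energy there lies 50.2 kcal/mol above the minimum at the product end of the path. In the calculation the reaction has a -0.2 kcal/mol reaction energy in electronic energy between the minima at the two ends of the path at B3LYP-D3(BJ)/def2-SVP in the gas phase.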